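Start with what is drawn. The diene `CO[C:4]1=[CH:7]C[CH:2]=[CH:9]1` is a five-membered ring whose diene carbons run C7, C4, C9, C2, with a ring methylene joining C7 to C2. The methoxy group sits on C4, next to the reacting end C7. The partner `[CH2:8]=[C:1](Br)C=O` has a double bond C1-C8. C1 carries both the bromine and the aldehyde group, and C8 is a plain methylene end. Two new bonds are needed: C7-C1 forms and C2-C8 forms. Within the diene, C7-C4 drops to a single bond, C9-C2 drops to a single bond, and C4-C9 rises to a double bond. In the partner, C1-C8 drops to a single bond. The product is the bridged bicycle `COC1=C[C@H]2C[C@@H]1[C@](Br)(C=O)C2`, with bromine and aldehyde on one fully substituted carbon. The path examined is the exo one, with the bromoacrolein s-cis and the reacting atoms in a ring of six atoms.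

From the structures one would expect an easy reaction. The forecaster reasoned that the methoxy group pushes electron density into the diene while aldehyde and bromine pull it out of the other double bond. It reasoned that the cyclic diene should already have the shape it needs, so that no cost of turning would arise. The forecaster thought the energy released should be large, since two pi bonds would become two sigma bonds.

Now the energies need a convention: what follows is electronic energy at ωB97M-V/def2-TZVP on geometries from B3LYP-D3(BJ)/def2-SVP in the gas phase wherever nothing else is named, with each barrier counted from the separated molecules. For this saddle point the calculation finds a barrier of 11.3 kcal/mol in electronic energy above the separated molecules at ωB97M-V/def2-TZVP//B3LYP-D3(BJ)/def2-SVP in the gas phase. On the height of the climb, the blind forecast of 13.0 kcal/mol for the barrier in electronic energy above the separated molecules at ωB97M-V/def2-TZVP//B3LYP-D3(BJ)/def2-SVP in the gas phase was 1.7 kcal/mol too high, which counts as a hit. The product side comes out with a -32.7 kcal/mol reaction energy in electronic energy between the separate, relaxed molecules of the two sides at ωB97M-V/def2-TZVP//B3LYP-D3(BJ)/def2-SVP in the gas phase. The blind forecast of -31.0 kcal/mol for the reaction energy in electronic energy between the separate, relaxed molecules of the two sides at ωB97M-V/def2-TZVP//B3LYP-D3(BJ)/def2-SVP in the gas phase was 1.7 kcal/mol too high, which counts as a hit.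

That is one way of quoting the barrier. The two molecules can also meet in a complex ahead of the saddle point, and from that starting point the same saddle point stands at a barrier of 17.4 kcal/mol in electronic energy above the complex of the two partners at ωB97M-V/def2-TZVP//B3LYP-D3(BJ)/def2-SVP in the gas phase.

The other thing that can be varied is the method applied to the same geometries. Set side by side, the barrier in electronic energy above the separated molecules in the gas phase, always with the saddle point and the minima on both sides as optimised at B3LYP-D3(BJ)/def2-SVP, comes to 3.2 kcal/mol at B3LYP-D3(BJ)/def2-SVP, 2.8 kcal/mol at B3LYP-D3(BJ)/6-31G(d), 0.8 kcal/mol at PBE0-D3(BJ)/def2-SVP, 7.9 kcal/mol at ωB97X-D/def2-SVP and 11.3 kcal/mol at ωB97M-V/def2-TZVP. Against the geometry's own method, going from B3LYP-D3(BJ)/def2-SVP to B3LYP-D3(BJ)/6-31G(d)//B3LYP-D3(BJ)/def2-SVP, in electronic energy in the gas phase, moves the barrier, counted from the separated molecules, by 0.4 kcal/mol, which counts as about the same. With another functional, going from B3LYP-D3(BJ)/def2-SVP to PBE0-D3(BJ)/def2-SVP//B3LYP-D3(BJ)/def2-SVP, in electronic energy in the gas phase, lowers the barrier, counted from the separated molecules, by 2.4 kcal/mol. For the third, going from B3LYP-D3(BJ)/def2-SVP to ωB97X-D/def2-SVP//B3LYP-D3(BJ)/def2-SVP, in electronic energy in the gas phase, raises the barrier, counted from the separated molecules, by 4.7 kcal/mol.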